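I start with the bonds to break and to make, named by the atom labels in the reaction as drawn: `O=[C:5]1[O:3][C@H:8]2[CH:10]=[CH:4][C@:11]1(Cl)[CH:6]=[C:1]2c1ccccn1>>O=[C:5]=[O:3].Cl[c:11]1[cH:4][cH:10][cH:8][c:1](-c2ccccn2)[cH:6]1`. As drawn, from left to right, this step is a retro-Diels-Alder loss of carbon dioxide from the bicyclic adduct of a 2-pyrone and an alkyne. Two bonds break, C11-C5 and C8-O3. No bond joins two atoms that stood apart in the reactant.

The left side is one molecule, `O=[C:5]1[O:3][C@H:8]2[CH:10]=[CH:4][C@:11]1(Cl)[CH:6]=[C:1]2c1ccccn1`, a bicycle with C8 and C11 as its bridgeheads and three bridges of two atoms each between them. One bridge is the lactone unit: C5 carries the carbonyl oxygen and is tied to C11, and O3 is tied to C8. The second bridge is the double bond C10-C4, with C10 on C8 and C4 on C11. The third is the double bond C1-C6, with C1 on C8 and C6 on C11. Bridgehead C11 carries a chlorine and bridgehead C8 a hydrogen. C1 carries a pyridine ring, attached through the carbon next to its nitrogen.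

The right side is two molecules. One is carbon dioxide, `O=[C:5]=[O:3]`, in which O3-C5 rises to a double bond. The other is `Cl[c:11]1[cH:4][cH:10][cH:8][c:1](-c2ccccn2)[cH:6]1`, whose benzene ring is built from C11, C4, C10, C8, C1 and C6. In that ring C11-C4, C11-C6, C10-C8 and C8-C1 gain double-bond character, and C4-C10 and C6-C1 are ring bonds of the same kind. The chlorine and the pyridine ring stand on the two ring carbons either side of C6.

The comparison is of electronic energies in the gas phase; by reaction energy is meant the difference between the separate, relaxed molecules of the two sides; one set of geometries, optimised at B3LYP-D3(BJ)/def2-SVP, serves both levels. The reaction energy of this step is -48.7 kcal/mol at M06-2X/def2-TZVP, -45.8 kcal/mol at ωB97M-V/def2-TZVP, a shift of +2.9 kcal/mol. Within the class, over 367 counted steps, the shift has a median of +2.7 kcal/mol, eight of ten from +2.4 kcal/mol to +3.2 kcal/mol; this step, one of those counted, lies inside that span. With a further step of this class in hand, add 2.7 kcal/mol to its reaction energy at M06-2X/def2-TZVP to estimate the one at ωB97M-V/def2-TZVP, usually to within 0.5 kcal/mol (how far that span reaches from its median); the margin tells how well the one level can stand in for the other in this class, not how accurate either is. This step by the rule: -48.7 kcal/mol plus 2.7 kcal/mol comes to -46.0 kcal/mol, where ωB97M-V/def2-TZVP gives -45.8 kcal/mol, 0.2 kcal/mol away, inside the margin.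

How often such an estimate holds was counted on some computed cases of the class; for further cases it may hold less often.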